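In `[N-:4]=[N+:2]=[O:3].CC(=O)O[CH:1]=[C:6](C)C>>CC(=O)O[C@H:1]1[O:3][N:2]=[N:4][C:6]1(C)C`, C1 of the alkene carries one hydrogen and an acetyloxy group, attached through its ester oxygen, and C6 carries two methyl groups. As drawn, from left to right, this step is a 1,3-dipolar cycloaddition of nitrous oxide to an alkene. The alkene partner is an enol acetate, with a carbon-carbon double bond joining C1 and C6. Nitrous oxide is an open chain of three atoms with N2 in the middle, N4 at one end and O3 at the other. It is drawn with double bonds from N2 to both ends, a positive formal charge on N2 and a negative formal charge on N4. Two bonds form and none break as drawn. O3-C1 forms at the carbon bearing the acetyloxy group, and N4-C6 forms at the carbon bearing the two methyl groups. C1-C6 drops to a single bond, and O3-N2 drops to a single bond. The product `CC(=O)O[C@H:1]1[O:3][N:2]=[N:4][C:6]1(C)C` is an uncharged ring of five atoms, in the sequence C1, O3, N2, N4, C6, with a nitrogen-nitrogen double bond. In this ring, C1 bears four different groups and is drawn with a defined configuration. The geometries come from B3LYP-D3(BJ)/def2-SVP and stay the same at both levels; each reaction energy is taken between the separate, relaxed molecules of the two sides; the energies are electronic, in the gas phase. From M06-2X/def2-TZVP to ωB97M-V/def2-TZVP this step's reaction energy goes from -14.7 kcal/mol to -17.6 kcal/mol; the shift is -2.9 kcal/mol. Within the class, over 152 counted steps, the shift has a median of -2.5 kcal/mol, eight of ten from -3.0 kcal/mol to -1.8 kcal/mol; this step, one of those counted, lies inside that span. With a further step of this class in hand, take 2.5 kcal/mol off the value at M06-2X/def2-TZVP, and the result estimates its reaction energy at ωB97M-V/def2-TZVP, usually to within 0.7 kcal/mol, that span's farthest reach from its median; the margin is on the shift between the two levels alone, not on how accurate either level is. This step by the rule: -14.7 kcal/mol less 2.5 kcal/mol comes to -17.2 kcal/mol; the calculation at ωB97M-V/def2-TZVP has -17.6 kcal/mol; the difference, 0.4 kcal/mol, is inside the margin.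

How often such an estimate holds was counted on some computed cases of the class; for further cases it may hold less often.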